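Problem. Take the step `O=[C:1]1[NH:8][CH2:4][C@H:5]2C[N:2]12>>[H]/[N:8]=[CH:4]/[CH2:5]C[N:2]=[C:1]=O`, in which a bicyclic urea opens to a single open-chain product. How high is the barrier, and where does the saddle point sit between the two sides? Barriers are counted from the reactant as the data set optimised it; unless something else is named they are given in electronic energy, in the gas phase, at ωB97X-D3/def2-TZVP. The energies at ωB97X-D3/def2-TZVP are those of the data set of Grambow, Pattanaik and Green; the set checked that the motion of the imaginary mode fits the bonds that change and reports no path followed down from the saddle point; bond orders, charges and any energy named at B3LYP-D3(BJ)/def2-SVP are ours, on the data set's geometries.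

Solution. Read the structures. In the reactant `O=[C:1]1[NH:8][CH2:4][C@H:5]2C[N:2]12` the carbonyl carbon C1 carries two nitrogens, N8 and N2. N2 is shared by a five-membered ring and a three-membered ring, and C5 is the ring-fusion carbon next to C4. In the product `[H]/[N:8]=[CH:4]/[CH2:5]C[N:2]=[C:1]=O` both rings are gone: there is an imine at one end of the chain and an isocyanate at the other. So C1-N8 breaks and C5-N2 breaks. H4 sits on C4 in the reactant and on C5 in the product, so C4-H4 breaks and C5-H4 forms. N8-C4 rises to a double bond, and C1-N2 rises to a double bond. The reacting atoms C1, N8, C4, H4, C5 and N2 form a ring of six at the transition state.

Four bonds are made or broken in one step. How far has each come at the saddle point? For what follows, bond orders are Wiberg bond orders in the IAO basis and charges are IAO charges, at B3LYP-D3(BJ)/def2-SVP on the data set's geometries. On the two ring bonds: C5-N2 has made 70% of its change in bond order at the transition state, and C1-N8 has made 26% of its change in bond order. The lengths tell it as C1-N8 at the transition state, 1.50 Å, is shorter than C5-N2, 2.23 Å. How do these two compare? At the transition state, C5-N2 is further along than C1-N8.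

Where is the hydrogen? On the shift from C4 to C5: C4-H4 has made 40% of its change in bond order at the transition state, and C5-H4 has made 31% of its change in bond order. In distances, C4-H4 at the transition state, 1.25 Å, is shorter than C5-H4, 1.48 Å. The mode that goes with this saddle point has a single imaginary frequency of 1130i cm-1.

How even is the whole picture? The calculation gives a synchronicity of 0.77 at the transition state. On the average: the four forming and breaking bonds have made 42% of their change in bond order on average at the transition state. For the position, the saddle point is central.

Now the energies. How high is the climb? The calculation gives a barrier of 64.5 kcal/mol in electronic energy at ωB97X-D3/def2-TZVP in the gas phase (above the reactant as the data set optimised it). What does the opening give back? The calculation gives a reaction energy of -3.7 kcal/mol in electronic energy at ωB97X-D3/def2-TZVP in the gas phase (between the two sides as the data set optimised them). For the way back the calculation gives a reverse barrier of 68.1 kcal/mol in electronic energy at ωB97X-D3/def2-TZVP in the gas phase (above the product as the data set optimised it).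

Answer: a barrier of 64.5 kcal/mol in electronic energy at ωB97X-D3/def2-TZVP in the gas phase (above the reactant as the data set optimised it); a central transition state.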